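Start with what sits on the reacting atoms. In the ylide `C/[N+:1]([CH2-:7])=[CH:9]\C#N`, N1 carries a methyl group and stands between two carbons: C7 is a bare methylene end with the formal negative charge, and C9 bears a cyano group. In the alkene `COC[CH:3]=[CH2:4]`, C4 is the unsubstituted end and C3 carries a methoxymethyl group, with the ether oxygen one carbon away from the double bond. In the same step C9-C4 forms and C7-C3 forms. The product `COC[C@H]1C[C@@H](C#N)N(C)C1` is a five-membered ring holding one nitrogen. The shape of the transition state is endo.

From these structures the forecaster reasoned that the cyano group would steady the ylide and make it a more sluggish partner. It reasoned that the methoxymethyl group would do nothing much for the alkene, so that the pairing should be a steadied ylide with a plain alkene. A real climb was therefore expected. The forecaster thought that the step should release much energy because two single bonds would replace a double bond and the ylide, and it thought that the cyano group would trim that release somewhat.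

Now to the energies, where the level is ωB97M-V/def2-TZVP//B3LYP-D3(BJ)/def2-SVP in the gas phase and the energies are given in electronic energy, unless something else is named; a barrier is counted from the separated molecules. For this saddle point the calculation finds a barrier in electronic energy above the separated molecules at ωB97M-V/def2-TZVP//B3LYP-D3(BJ)/def2-SVP in the gas phase that comes to 1.4 kcal/mol. On the height of the climb, the blind forecast of 14.0 kcal/mol for the barrier in electronic energy above the separated molecules at ωB97M-V/def2-TZVP//B3LYP-D3(BJ)/def2-SVP in the gas phase was 12.6 kcal/mol too high. Across the whole step there is a reaction energy of -67.4 kcal/mol in electronic energy between the separate, relaxed molecules of the two sides at ωB97M-V/def2-TZVP//B3LYP-D3(BJ)/def2-SVP in the gas phase. The blind forecast of -45.0 kcal/mol for the reaction energy in electronic energy between the separate, relaxed molecules of the two sides at ωB97M-V/def2-TZVP//B3LYP-D3(BJ)/def2-SVP in the gas phase was 22.4 kcal/mol too high.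

From where else can the climb be counted? The same saddle point also shows a barrier in electronic energy above the complex of the two partners at ωB97M-V/def2-TZVP//B3LYP-D3(BJ)/def2-SVP in the gas phase that comes to 6.4 kcal/mol. At the geometry's own level, counted from the complex of the two partners the barrier in electronic energy at B3LYP-D3(BJ)/def2-SVP in the gas phase is 7.3 kcal/mol higher than counted from the separated molecules. One caution: in a basis of this size each partner borrows the other's basis functions once the two are close, which lowers the complex and the transition state by a few kcal/mol against the separated molecules (basis-set superposition).

Next, the same geometries at other levels: with the saddle point and the minima on both sides kept as optimised at B3LYP-D3(BJ)/def2-SVP, the barrier in electronic energy above the separated molecules in the gas phase comes to -2.2 kcal/mol at B3LYP-D3(BJ)/def2-SVP, 1.6 kcal/mol at B3LYP-D3(BJ)/def2-TZVP, 2.6 kcal/mol at ωB97X-D/def2-TZVP and 1.4 kcal/mol at ωB97M-V/def2-TZVP. As a shift, set against B3LYP-D3(BJ)/def2-SVP, B3LYP-D3(BJ)/def2-TZVP//B3LYP-D3(BJ)/def2-SVP raises the barrier, counted from the separated molecules, by 3.8 kcal/mol, both in electronic energy in the gas phase. Likewise, set against B3LYP-D3(BJ)/def2-SVP, ωB97X-D/def2-TZVP//B3LYP-D3(BJ)/def2-SVP raises the barrier, counted from the separated molecules, by 4.8 kcal/mol, both in electronic energy in the gas phase.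

The surroundings come at the end. In the toluene model, going from the gas phase to a conductor-like polarizable continuum model of toluene at B3LYP-D3(BJ)/def2-SVP, in electronic energy, raises the barrier, counted from the separated molecules, by 1.8 kcal/mol. For the acetonitrile model, going from the gas phase to a conductor-like polarizable continuum model of acetonitrile at B3LYP-D3(BJ)/def2-SVP, in electronic energy, raises the barrier, counted from the separated molecules, by 3.5 kcal/mol.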